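Notes to self on `C/[CH:1]=[CH:8]/[C:7](O)(O)[CH:5]=[CH2:9]>>C[C:1]#[CH:8].O[C:7](O)=[CH:5][CH3:9]`. What sits where in the reactant `C/[CH:1]=[CH:8]/[C:7](O)(O)[CH:5]=[CH2:9]`? C7 carries two hydroxyl groups and is bonded to two alkene carbons, C8 on one side and C5 on the other. C8 is doubly bonded to C1, which bears a methyl group and H1. C5 is doubly bonded to C9, a terminal methylene end. The products are `C[C:1]#[CH:8]` and `O[C:7](O)=[CH:5][CH3:9]`. Comparing the drawings: C9-H1 forms, H1-C1 breaks, C7-C8 breaks. C1-C8 rises to a triple bond, C7-C5 rises to a double bond, C9-C5 drops to a single bond. The six atoms H1, C1, C8, C7, C5 and C9 make up the ring of reacting atoms.

What would one expect from the drawings alone? The forecaster reasoned that a strong vinylic bond to hydrogen has to be given up, and it reasoned that the double bond inside the ring has to open toward linearity at a cost. It thought that the two hydroxyl groups on C7 should help by supporting cationic or double-bond character there, which would weaken C7-C8. The forecaster expected a barrier typical of such alkyne-forming fragmentations all the same. The forecaster pictured C7-C8 as clearly stretched and expected the hydrogen to lie roughly between its two carbons. The forecaster concluded that the stretched carbon-carbon bond would have lost more of its bond order than the carbon-hydrogen bond, so that C7-C8 would be the one further along.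

The saddle point and the energies are the RGD1 data set's: electronic energies at B3LYP-D3/TZVP in the gas phase, each side as the set optimised it, each molecule on its own. The set assigned the saddle point to this reaction with a trained classifier and reports no path followed from it at a DFT level. Bond orders (Wiberg, IAO basis) and IAO charges are ours, at B3LYP-D3(BJ)/def2-SVP on the set's geometries.

How long are the three forming and breaking bonds? The optimised saddle point has C9-H1 at 1.34 Å and H1-C1 at 1.44 Å and C7-C8 at 2.15 Å at the transition state. For the breaking bond to hydrogen, the forecast of 1.45 Å for H1-C1 is 0.01 Å longer than the calculated value and counts as a hit. The forecast of 2.15 Å for C7-C8 is exactly the calculated value and counts as a hit.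

How far has each bond come? On the hydrogen's two bonds: H1-C1 and C9-H1 are about equally far along at the transition state. In shares, C9-H1 has made 54% of its change in bond order at the transition state, and H1-C1 has made 58% of its change in bond order. For the carbon-carbon bond, C7-C8 has made 62% of its change in bond order. Setting the two breaking bonds side by side, the bond order of H1-C1 at the transition state, 0.40, and that of C7-C8, 0.36, are about the same. The blind forecast that C7-C8 would be further along than H1-C1 at the transition state stays open: the calculation does not settle it. As for where the saddle point stands between the two sides, this is a central transition state.

Now the energies. The calculation finds a barrier above the reactant that comes to 68.4 kcal/mol. About that height, the blind forecast of 75.0 kcal/mol for the barrier lies 6.6 kcal/mol over the calculated value. Comparing the two sides yields a reaction energy that comes to 32.7 kcal/mol. The way back has a reverse barrier above the separate products that comes to 35.8 kcal/mol.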